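Which bonds form and which break in the step `[CoH:5]<-1(<-[C-:1]#[O+])(<-[CH:3](Cn2ncc3c2ncnc3SCc2ccc(cc2)Cl)=[CH2:2]1)(<-[C-]#[O+])<-[P:6](C)(C)C>>[Co:5](<-[C-:1]#[O+])([C@@H:3]([CH3:2])Cn1ncc2c(ncnc21)SCc1ccc(Cl)cc1)(<-[P:6](C)(C)C)<-[C-]#[O+]`? C2-H5 forms, and Co5-H5 and Co5-C2 pass into an agostic contact. The step is an insertion of an alkene into a cobalt-hydrogen bond that gives the branched alkyl. An arrow in the drawing shows a ligand atom that lends electrons to the metal, and arrows from neighbouring carbons stand for one side-on hold. Energies and geometries are those of OrbMol v2, which is a neural network potential; OrbMol v2 approximates ωB97M-V/def2-TZVPD, and a small network taught at that level on similar steps corrected geometries and energies alike. On Co5 sit the hydride H5 and the alkene C3-C2, held side-on; C3 carries a methylene group that leads to a fused heteroaryl ring system bearing a chlorobenzyl thioether. The ligands on Co5 at the start include trimethylphosphine and two carbon monoxide ligands. On Co5, P6 starts beside H5, and at the end it still stands beside H5.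

The forecaster had the structures, the type of step, the method and a remark on the start, and no number. The forecaster read the start as an electron-saturated hydride with the alkene held side-on through C2 and C3, and it judged that moving H5 to C2 left a branched alkyl on an electron-poor metal. It reasoned that the new carbon-hydrogen bond was paid for by the loss of the metal-hydrogen bond and the side-on hold, and it expected a nearly thermoneutral step, slightly uphill, with an agostic contact from the new methyl group returning part of the cost. It judged that the crowded alkyl, its heteroaryl-bearing chain near the phosphine, also argued against a clearly downhill result. It reasoned that the strongly donating phosphine enriched the hydride and strengthened the metal-hydrogen bond, and that P6 resisted the departure of H5, while the carbon monoxide ligands aided migration by accepting density. It took hydride migration to a bound alkene as intrinsically easy, then added a further cost for turning the alkene into the plane of the metal-hydrogen bond, a turn that gave up some back-bonding. It expected the saddle point to resemble an agostic alkyl, with H5 partly shared, Co5-H5 stretched only modestly and C2-H5 still long.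

Barriers are counted from the starting minimum, as gas-phase electronic energy. The calculation shows a barrier that comes to 13.5 kcal/mol. One initial conformer underlies the barrier. On the barrier the forecaster said 13.0 kcal/mol, which is 0.5 kcal/mol too low. The step ends 3.6 kcal/mol above its start; for end minus start the guess came to 3.0 kcal/mol, 0.6 kcal/mol too low.

How far has H5 travelled at the saddle point? C2-H5 passes from 1.62 Å at the top of the barrier to 1.16 Å in the final form; for C2-H5 in the transition structure the guess was 1.70 Å, 0.08 Å too long. Co5-H5 reads 1.48 Å at the top of the barrier, against 1.47 Å in the starting form and 1.74 Å in the final form; for Co5-H5 in the transition structure the guess stood at 1.53 Å, 0.05 Å too long. Co5-C2 moves from 2.03 Å in the starting form to 2.07 Å at the top of the barrier and to 2.20 Å in the final form. At the top of the barrier C3-C2 measures 1.41 Å; it is 1.40 Å in the starting form and 1.50 Å in the final form. At the top of the barrier Co5-C3 is 2.04 Å, in the final form 1.95 Å. Co5-P6 reads 2.21 Å at the top of the barrier, against 2.16 Å in the starting form and 2.23 Å in the final form. Co5-C1 goes from 1.81 Å in the starting form to 1.77 Å at the top of the barrier and to 1.75 Å in the final form. At the end H5 and C2 are held by Co5 in an agostic contact, which the drawing does not show. At the start the alkene lies across the line from Co5 to H5, and at the saddle point it is still partly turned. Zero-point energy is missing from the electronic energies, while a hydrogen moves in this step. All three points were computed with paired spins, as a singlet. Forms with the ligands rearranged were not computed. No other reactive group of the molecule was tried. The drawing fixed which carbon ends on cobalt, and the calculation did not choose it.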